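`COC(=O)C[c:2]1[n:1][n:8][cH:9][n:11][n:4]1.C[C:10]#[CH:5]`

Bonds to make and break, by label: C2-C10 and C9-C5 form and no bond breaks as drawn, in the step `COC(=O)C[c:2]1[n:1][n:8][cH:9][n:11][n:4]1.C[C:10]#[CH:5]>>COC(=O)C[C@:2]12[N:1]=[N:8][C@H:9]([N:11]=[N:4]1)[CH:5]=[C:10]2C`.

As drawn, from left to right, this step is a Diels-Alder reaction of an azine with an alkyne.

The azine is a six-membered ring of four nitrogens and two carbons. C2 and C9 stand opposite each other in that ring, with N1-N8 along one side and N4-N11 along the other. C2 carries a methylene that leads on to a methyl ester group, and C9 carries a hydrogen. The alkyne is a three-carbon chain: C10 carries a methyl group, and C5 is the terminal carbon with its hydrogen. The drawing pairs the ester-bearing C2 with the methyl-bearing C10, and the hydrogen-bearing C9 with the hydrogen-bearing C5. On the azine side, C2-N1, C2-N4, N8-C9 and N11-C9 each drop to a single bond, and N1-N8 and N4-N11 each rise to a double bond. C10-C5, a triple bond in the alkyne, is a double bond in the product. The product is a bicycle with C2 and C9 as its bridgeheads, linked by three two-atom bridges: two of nitrogen and one of carbon. Both bridgeheads are drawn as stereocentres.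

A reaction energy here is the product side's energy less the reactant side's, taken between the separate, relaxed molecules of the two sides; a single level serves throughout, B3LYP-D3(BJ)/def2-SVP in the gas phase, for geometries and harmonic frequencies too; throughout this class two molecules become one.

The correction of this step is +4.0 kcal/mol: its reaction energy is -40.6 kcal/mol in electronic energy and -36.6 kcal/mol with zero-point energy.

Every vibration keeps some energy even at absolute zero, its zero-point energy, and the correction is the change of that energy; two molecules end as one, so free motion has turned into further vibrations, and the product side holds more zero-point energy.

Whatever the class, over 30,156 computed steps in which two molecules become one, the largest with 28 non-hydrogen atoms, the median of the corrections is +4.5 kcal/mol and four in five fall between +3.4 kcal/mol and +5.6 kcal/mol; where no class is known, the rule by the count of molecules serves: add 4.5 kcal/mol to the electronic reaction energy and keep a margin of 1.1 kcal/mol. That margin comes from the classes counted, most of them cycloadditions, and holds less often outside them.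

The 182 steps counted for this class have their median correction at +3.5 kcal/mol, and four in five of the corrections lie between +3.0 kcal/mol and +3.9 kcal/mol; the step told here stands over that range.

For a further step of the class: add 3.5 kcal/mol to its electronic reaction energy to obtain the one with zero-point energy; margin 0.5 kcal/mol, that range's farthest reach from its median, which covers at least four in five of the counted steps; the two margins come from how far the corrections scatter; the error of the level itself is in neither.

For this step the count of molecules alone leads to -36.1 kcal/mol, the calculation to -36.6 kcal/mol: a gap of 0.5 kcal/mol, inside the count's margin of 1.1 kcal/mol.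

By the class's rule the estimate is -40.6 kcal/mol plus 3.5 kcal/mol, or -37.1 kcal/mol: a gap of 0.5 kcal/mol to the computed -36.6 kcal/mol, inside that rule's margin of 0.5 kcal/mol; on this step neither rule is the closer; since the class's margin is the longer side of the class's range, a step beyond the end nearer the median can still lie inside that margin.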